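`C[c:5]1[cH:2][cH:6]c(=O)o[cH:1]1.FC(F)(F)[C:4]#[CH:8]>>C[C:5]1=[CH:2][C@@H:6]2C(=O)O[C@H:1]1[CH:8]=[C:4]2C(F)(F)F`

`C[c:5]1[cH:2][cH:6]c(=O)o[cH:1]1.c1ccc([C:4]#[CH:8])nc1>>C[C:5]1=[CH:2][C@H:6]2C(=O)O[C@@H:1]1[CH:8]=[C:4]2c1ccccn1`

Read from left to right, both reactions drawn here are of one class: each is a Diels-Alder reaction of a 2-pyrone with an alkyne.

The pyrone is common to the trifluoromethyl member and the 2-pyridyl member. It is a six-membered cyclic ester: from the carbonyl carbon the ring runs through C6, C2, C5 and C1 to the ring oxygen, and a methyl group stands on C5. C6 is thus bonded to the carbonyl carbon and C1 to the ring oxygen. The partner in each member is a terminal alkyne with the triple bond C4-C8, and C8 carries a hydrogen. In both reactions two bonds form, C6-C4 and C1-C8, and no bond breaks. Within the former pyrone ring, C2-C5 rises to a double bond, while C6-C2 and C5-C1 each drop to a single bond. C4-C8 becomes a double bond. The one group that is changed stands on C4, an atom that gains a bond. In the trifluoromethyl member it is a carbon bearing three fluorines; in the 2-pyridyl member it is a pyridine ring, joined through the carbon next to its nitrogen. Each product is a bicycle with C6 and C1 as bridgeheads, linked by three two-atom bridges: the ester unit, the C2-C5 double bond with the methyl group on C5, and the C4-C8 double bond with the changed group on C4.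

All barriers here are electronic energies in the gas phase; no structure is optimised anew for either level: the geometries are those of B3LYP-D3(BJ)/def2-SVP; a gap is called only where it is larger than 1.0 kcal/mol; the zero of both barriers is the separated molecules.

The trifluoromethyl member's barrier stands at 20.1 kcal/mol and the 2-pyridyl member's at 21.3 kcal/mol at M06-2X/def2-TZVP: the two lie 1.2 kcal/mol apart, and the trifluoromethyl member has the lower barrier.

The barriers at ωB97M-V/def2-TZVP are 19.7 kcal/mol for the trifluoromethyl member and 20.9 kcal/mol for the 2-pyridyl member: the two lie 1.2 kcal/mol apart, and the trifluoromethyl member has the lower barrier.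

Between M06-2X/def2-TZVP and ωB97M-V/def2-TZVP the two barriers move by -0.4 kcal/mol (the trifluoromethyl member) and -0.4 kcal/mol (the 2-pyridyl member): taken as the 2-pyridyl member's barrier less the trifluoromethyl member's, the gap is +1.2 kcal/mol before the change and after, the same to the tenth.

With 533 pairs of 315 reactions of this class counted, the median size of a barrier's move is 0.5 kcal/mol, that of a gap's move 0.3 kcal/mol; 0.6 kcal/mol or less is the move of eight gaps in ten; the order that is called at M06-2X/def2-TZVP, in 319 pairs, stands at ωB97M-V/def2-TZVP in 273, is turned round in none and is too close to call in 46; the count takes in this pair too.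

With a further pair of the class in view, the estimate of the gap at ωB97M-V/def2-TZVP is the gap at M06-2X/def2-TZVP, to within 0.6 kcal/mol in eight cases of ten; against a gap's 0.3 kcal/mol, a barrier's own median move is 0.5 kcal/mol: more, but not twice as much; these numbers leave aside how near either level comes to the truth.

For this pair the gap's move is 0.0 kcal/mol: within the 0.6 kcal/mol that covers eight cases of ten; the pair's order holds: the trifluoromethyl member has the lower barrier at M06-2X/def2-TZVP and at ωB97M-V/def2-TZVP.

How often such an estimate holds was counted on some computed cases of the class; for further cases it may hold less often.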